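Hand a chemist `CC(=O)[N-:4][N+:6](C)=[CH2:3].C1COC([C:1]#[CH:7])O1>>CC(=O)[N:4]1[N:6](C)[CH2:3][C:1](C2OCCO2)=[CH:7]1` and the eye goes straight to the acetyl group on N4. The forecaster reasoned that this group would drain the negative charge of N4 into its carbonyl.

The step drawn here, read from left to right, is a 1,3-dipolar cycloaddition of an azomethine imine to an alkyne. Partner A is `[CH2:3]=[N+:6](C)[N-:4]C(C)=O`, which bears C3, N4 and N6, and partner B is `[CH:7]#[C:1]C1OCCO1`, which bears C1 and C7. Two bonds form, C3-C1 and N4-C7. C3 is a methylene end bonded to the positive nitrogen N6, and C1 is the alkyne carbon that carries the acetal ring, while C7 carries the hydrogen. C3-N6 drops to a single bond, and the triple bond C1-C7 ends as a double bond.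

The forecaster mistakenly concluded that C3 would be the stronger nucleophile of the dipole and N4 the weaker one, though in an azomethine imine the nucleophilic end is the terminal nitrogen, here N4. The forecaster reasoned that partner B would be only weakly activated. It judged that the acetal on C1 would lower the alkyne orbitals somewhat and that a second effect at that site would roughly cancel this. The forecaster inferred a figure for the barrier from these points, counting from the encounter complex. The forecaster expected C3-C1 to be the more advanced bond at the saddle point and N4-C7 to be the longer contact there. The forecaster reasoned that conjugation appearing late would supply a considerable share of the energy released, so the saddle point should look like neither end of the path. It concluded that the transition state would be central.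

Turning to the computed path, unless something else is named, barriers are counted from the complex of the two partners and given in electronic energy, in the gas phase, at ωB97M-V/def2-TZVP//B3LYP-D3(BJ)/def2-SVP. The path has a single stage, and its saddle point has a single imaginary frequency of 303i cm-1. For the climb to that point the calculation has a barrier that comes to 12.6 kcal/mol above the complex of the two partners, in electronic energy at ωB97M-V/def2-TZVP//B3LYP-D3(BJ)/def2-SVP in the gas phase. The blind forecast of 17.0 kcal/mol for the barrier in electronic energy above the complex of the two partners at ωB97M-V/def2-TZVP//B3LYP-D3(BJ)/def2-SVP in the gas phase came out 4.4 kcal/mol too high. Over the whole step the computed profile shows a reaction energy of -62.5 kcal/mol between the minima at the two ends of the path, in electronic energy at ωB97M-V/def2-TZVP//B3LYP-D3(BJ)/def2-SVP in the gas phase.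

Now the geometry of the saddle point, starting with the carbon-carbon contact. The optimised structure has C3-C1 measuring 2.29 Å at the transition state. The forecast of 2.22 Å for C3-C1 came out 0.07 Å too short, which counts as a hit. The nitrogen-carbon contact comes next, with N4-C7 measuring 2.27 Å in the same structure. The forecast of 2.45 Å for N4-C7 came out 0.18 Å too long. The finished ring has C3-C1 measuring 1.51 Å at the product end of the path and N4-C7 measuring 1.40 Å.

How far have the bonds come at the saddle point? By bond order is meant the Wiberg bond order in the IAO basis, by charge the IAO charge, at B3LYP-D3(BJ)/def2-SVP. The two new contacts carry a bond order of 0.27 for C3-C1 at the transition state and a bond order of 0.26 for N4-C7. The two old multiple bonds stand at a bond order of 1.46 for C3-N6 and a bond order of 2.55 for C1-C7. C3-C1 has made 26% of its change in bond order, and N4-C7 has made 23% of its change in bond order. On average the two forming bonds stand at 24% of their change in bond order.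

What about charge passing between the two molecules? Partner A has given up 0.07 e of charge at the transition state, and partner B has taken up 0.07 e of charge at the transition state. On the frontier orbitals, the gap from the HOMO of partner A to the LUMO of partner B at B3LYP-D3(BJ)/def2-SVP, 6.6 eV, is larger than the gap from the HOMO of partner B to the LUMO of partner A at B3LYP-D3(BJ)/def2-SVP, 5.6 eV.

Which end of the path does the saddle point stand nearer?

The blind forecast that the transition state would be central does not hold: the saddle point is early.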